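`C/[CH:1]=[CH:5]/[CH:6]=[CH2:4].O=[N+]([O-])[C:8]#[C:9]C(F)(F)F`

Six atoms make up the ring in which the bonds change at the transition state: C1, C5, C6 and C4 of the diene `C/[CH:1]=[CH:5]/[CH:6]=[CH2:4]`, and C8 and C9 of the alkyne `O=[N+]([O-])[C:8]#[C:9]C(F)(F)F`. Before anything is said about energy, a sceptic wants the atoms straight. In the diene, C1 carries the methyl group and C4 is the methylene end, with C5 and C6 between them. In the alkyne, C8 carries the nitro group and C9 carries the trifluoromethyl group. The chain ends C1 and C4 each need an alkyne carbon, and the alkyne offers two. That is the fork: two pairings of the same four atoms.

The path named meta is drawn as `C/[CH:1]=[CH:5]/[CH:6]=[CH2:4].O=[N+]([O-])[C:8]#[C:9]C(F)(F)F>>C[C@@H:1]1[CH:5]=[CH:6][CH2:4][C:8]([N+](=O)[O-])=[C:9]1C(F)(F)F`. Here C4-C8 forms and C1-C9 forms. The path named ortho is drawn as `C/[CH:1]=[CH:5]/[CH:6]=[CH2:4].O=[N+]([O-])[C:8]#[C:9]C(F)(F)F>>C[C@H:1]1[CH:5]=[CH:6][CH2:4][C:9](C(F)(F)F)=[C:8]1[N+](=O)[O-]`. Here C4-C9 forms and C1-C8 forms. Each product is a six-membered carbon ring. In the meta product the nitro group stands on the ring carbon next to the methylene C4, and the trifluoromethyl group stands on the carbon next to C1, which bears the methyl group. In the ortho product these two groups have traded places. Some changes are drawn alike on both paths: C6-C5 rises to a double bond, C4-C6 and C5-C1 drop to single bonds, and the triple bond between C8 and C9 is drawn as a double bond in the ring.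

The drawings leave open what has to be known next. How long are the new bonds at each transition state? How far have they come there? How high is each barrier, and which path has the lower one? What about the two products?

Take the meta path. Two new bonds are on their way at one saddle point; are they equally long there? C1-C9 at the meta transition state, 2.58 Å, is longer than C4-C8, 2.28 Å. A length is one measure; the change in bond order is the other, and the bond orders are of Wiberg's kind, in the IAO basis, at B3LYP-D3(BJ)/def2-SVP. On this path, C4-C8 has made 24% of its change in bond order at the meta transition state, and C1-C9 has made 18% of its change in bond order.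

The same two questions go to the ortho path, where C4 and C1 have swapped partners. Are its new bonds equally long? C4-C9 at the ortho transition state, 2.23 Å, is shorter than C1-C8, 2.66 Å. In bond order, C4-C9 has made 28% of its change in bond order at the ortho transition state, and C1-C8 has made 12% of its change in bond order.

One question about both saddle points remains: where do they stand between the starting molecules and the products? The transition state is early in both paths.

Heights come next, and they need a convention: unless something else is named, barriers are counted from the separated molecules and given in electronic energy, in the gas phase, at ωB97M-V/def2-TZVP//B3LYP-D3(BJ)/def2-SVP. How high, then, does each path stand? From the meta path to the ortho path the barrier in electronic energy above the separated molecules at ωB97M-V/def2-TZVP//B3LYP-D3(BJ)/def2-SVP in the gas phase goes down by 1.8 kcal/mol, from 8.5 kcal/mol to 6.7 kcal/mol. For the fork itself, the ortho path is favoured over the meta path, of the paths computed.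

A sceptic then asks about the two products. How do their energies compare? The reaction energy in electronic energy between the separate, relaxed molecules of the two sides at ωB97M-V/def2-TZVP//B3LYP-D3(BJ)/def2-SVP in the gas phase on the meta path, -84.7 kcal/mol, and that on the ortho path, -85.5 kcal/mol, are about the same.

One check is still open: how far does the gap hang on the method? The same two saddle points can also be read at the level that produced their geometries: the barrier in electronic energy above the separated molecules at B3LYP-D3(BJ)/def2-SVP in the gas phase on the meta path, 2.7 kcal/mol, is higher than that on the ortho path, -0.1 kcal/mol.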